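`c1cc([C:9]([C:1]2=[C:7]([CH3:8])CCC2)=[O:4])co1`

C9 bears the carbonyl oxygen O4 and a furan ring. Its third neighbour is C1, a member of a five-membered carbon ring, and C1 is doubly bonded to the ring carbon C7. C7 carries the methyl carbon C8. The step as drawn is `c1cc([C:9]([C:1]2=[C:7]([CH3:8])CCC2)=[O:4])co1>>c1cc(/[C:9](=[C:1]2\CCC[C:7]2=[CH2:8])[OH:4])co1`. As drawn, from left to right, this step is a [1,5] sigmatropic shift of hydrogen from a methyl group, cis to the carbonyl group, to the oxygen of an enone or enal, giving a dienol. The H8-C8 bond breaks and the H8-O4 bond forms. C7-C1 drops to a single bond and C9-O4 drops to a single bond; C8-C7 rises to a double bond and C1-C9 rises to a double bond.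

The forecaster reasoned that the transfer demanded a fairly linear arrangement at the moving hydrogen. It thought that the methyl group could reach that arrangement only by bending. It also held, mistakenly, that the hydrogen would have to leave an unactivated position, when C8 is in fact allylic. The oxygen should lower the cost relative to an all-carbon shift, and the furan ring and the alkyl substitution should help delocalize the developing charge. The forecaster concluded that these aids would fall short of making the shift easy. For the balance of the step, the product should gain a conjugated diene and an enol hydroxyl conjugated with the furan ring. It should give up the well-substituted ring alkene for a less stable methylene outside the ring, and enols were expected to be less stable than their carbonyl tautomers. The forecaster concluded that the step would be clearly uphill.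

For the numbers that follow, here the level is ωB97M-V/def2-TZVP//B3LYP-D3(BJ)/def2-SVP in the gas phase, energies are told in electronic energy and a barrier is measured from the reactant at its lowest located minimum, save where something else is named. The calculation finds a 32.1 kcal/mol barrier at ωB97M-V/def2-TZVP//B3LYP-D3(BJ)/def2-SVP in the gas phase, in electronic energy, above the reactant at its lowest located minimum. The blind forecast of 37.0 kcal/mol for the barrier in electronic energy above the reactant at its lowest located minimum at ωB97M-V/def2-TZVP//B3LYP-D3(BJ)/def2-SVP in the gas phase proved 4.9 kcal/mol too high.

That saddle point can be quoted in other kinds of energy. Zero-point energy comes next, with a 29.2 kcal/mol barrier at ωB97M-V/def2-TZVP//B3LYP-D3(BJ)/def2-SVP in the gas phase, in electronic energy with zero-point energy, above the reactant at its lowest located minimum. Enthalpy stands at a 28.5 kcal/mol barrier at ωB97M-V/def2-TZVP//B3LYP-D3(BJ)/def2-SVP in the gas phase, in enthalpy, above the reactant at its lowest located minimum. Free energy then enters with a 30.5 kcal/mol barrier at ωB97M-V/def2-TZVP//B3LYP-D3(BJ)/def2-SVP in the gas phase, in free energy (harmonic, 1 atm), above the reactant at its lowest located minimum. The treatment of the low modes brings a 30.0 kcal/mol barrier at ωB97M-V/def2-TZVP//B3LYP-D3(BJ)/def2-SVP in the gas phase, in free energy (low modes after Grimme, 1 atm), above the reactant at its lowest located minimum.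

The standard state of a free energy names its reference condition, a fixed pressure for a gas and a fixed molar concentration for a dissolved species. The molar standard state carries a 30.5 kcal/mol barrier at ωB97M-V/def2-TZVP//B3LYP-D3(BJ)/def2-SVP in the gas phase, in free energy (harmonic, 1 M), above the reactant at its lowest located minimum. With the low modes after Grimme, that standard state carries a 30.0 kcal/mol barrier at ωB97M-V/def2-TZVP//B3LYP-D3(BJ)/def2-SVP in the gas phase, in free energy (low modes after Grimme, 1 M), above the reactant at its lowest located minimum.

A second starting point is the minimum at the reactant end of the path. Back in electronic energy, that zero carries a 31.4 kcal/mol barrier at ωB97M-V/def2-TZVP//B3LYP-D3(BJ)/def2-SVP in the gas phase, in electronic energy, above the minimum at the reactant end of the path.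

The path ends at the dienol `C=C1CCC/C1=C(/O)c1ccoc1`. The step shows an 11.8 kcal/mol reaction energy at B3LYP-D3(BJ)/def2-SVP in the gas phase, in electronic energy, between the minima at the two ends of the path. The path carries a 12.2 kcal/mol reaction energy at ωB97M-V/def2-TZVP//B3LYP-D3(BJ)/def2-SVP in the gas phase, in electronic energy, between the minima at the two ends of the path. The reaction has a 12.8 kcal/mol reaction energy at ωB97M-V/def2-TZVP//B3LYP-D3(BJ)/def2-SVP in the gas phase, in electronic energy, between the reactant and the product, each at its lowest located minimum. The blind forecast of 11.0 kcal/mol for the reaction energy in electronic energy between the reactant and the product, each at its lowest located minimum at ωB97M-V/def2-TZVP//B3LYP-D3(BJ)/def2-SVP in the gas phase proved 1.8 kcal/mol too low, which counts as a hit.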